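`N#C[CH:8]=[CH2:4].O=[N+]([O-])c1ccc([C:3](=[O:1])[O:5][OH:9])cc1>>N#C[C@H:8]1[CH2:4][O:9]1.O=[N+]([O-])c1ccc([C:3]([OH:1])=[O:5])cc1`

`CO[CH:8]=[CH2:4].O=[N+]([O-])c1ccc([C:3](=[O:1])[O:5][OH:9])cc1>>CO[C@H:8]1[CH2:4][O:9]1.O=[N+]([O-])c1ccc([C:3]([OH:1])=[O:5])cc1`

The two reactions drawn here belong to one class: read from left to right, each is an epoxidation of an alkene by a peracid (the Prilezhaev reaction).

One change separates the two structures: C8 carries a cyano group in the cyano member and a methoxy group in the methoxy member. The alkene is acrylonitrile in the cyano member and methyl vinyl ether in the methoxy member. C4 is the bare methylene end in each, and C8 is the substituted carbon. The peracid is para-nitroperbenzoic acid in both members. Its layout, for my own reference: C3 is the carbonyl carbon, double-bonded to O1 and single-bonded to O5; O5 is joined to O9, and O9 holds H9.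

The bond changes are identical for the two members. Three bonds form: C4-O9, C8-O9 and H9-O1. Two break: O9-H9 and O9-O5. In the drawing, C4-C8 drops to a single bond, C3-O1 drops to a single bond, and O5-C3 rises to a double bond.

Note the position: the changed group sits directly on C8, an atom that gains a bond to O9. It is attached through its nitrile carbon in the cyano member and through its oxygen in the methoxy member.

Each member gives an epoxide and para-nitrobenzoic acid. The epoxide is a three-membered ring of two carbons and one oxygen, with the cyano or methoxy group on one ring carbon. In the acid, O1 carries the former H9 and O5 is the carbonyl oxygen.

Gaps of 1.0 kcal/mol or less are left uncalled; the geometries come from B3LYP-D3(BJ)/def2-SVP for both kinds of energy, the harmonic frequencies from the same level; the two barriers have one kind of zero: the separated molecules; the level B3LYP-D3(BJ)/def2-SVP and the gas phase hold for every barrier here; a zero-point-corrected energy holds the electronic energy and the zero-point energy of the harmonic vibrations.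

The barriers in electronic energy are 16.3 kcal/mol for the cyano member and 6.8 kcal/mol for the methoxy member: the two lie 9.5 kcal/mol apart, and the methoxy member has the lower barrier.

The cyano member comes to a barrier of 16.3 kcal/mol in the zero-point-corrected energy, the methoxy member to one of 6.9 kcal/mol: the methoxy member has the lower one, by 9.4 kcal/mol.

The barriers move by 0.0 kcal/mol for the cyano member and by +0.1 kcal/mol for the methoxy member between electronic energy and the zero-point-corrected energy; the gap between the two, counted as the methoxy member's barrier less the cyano member's, changes from -9.5 kcal/mol to -9.4 kcal/mol, by 0.1 kcal/mol.

With 551 pairs of 404 reactions of this class counted, a barrier's move has a median size of 0.2 kcal/mol, a gap's move one of 0.1 kcal/mol, and eight of ten gaps move by no more than 0.3 kcal/mol; among the 390 pairs with a called gap in electronic energy the order is the same in the zero-point-corrected energy for 380, the other way round for none and too close to call for 10; the count holds this pair too.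

With a further pair of the class in view, the gap in the zero-point-corrected energy is estimated as the gap in electronic energy, plus or minus 0.3 kcal/mol in eight cases of ten; a barrier by itself moves by 0.2 kcal/mol in the median, at least twice as far as a gap (0.1 kcal/mol); these numbers are on the change of the kind of energy alone, not on how true the harmonic treatment is.

This pair's gap moves by 0.1 kcal/mol, within the 0.3 kcal/mol that eight of ten keep; the order of the two holds, with the methoxy member the lower in electronic energy as in the zero-point-corrected energy.

How often such an estimate holds was counted on some computed cases of the class; for further cases it may hold less often.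

B3LYP-D3(BJ)/def2-SVP puts the electronic barriers too low. On the same geometries ωB97M-V/def2-TZVP gives electronic barriers of 29.3 kcal/mol for the cyano member and 18.4 kcal/mol for the methoxy member, though it may overshoot there.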